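Start with the drawings. In `Cl[C:8]#[N+:7][O-:3]` a chlorine sits on C8, C8 is triple-bonded to N7, and N7 carries O3; N7 is drawn with a formal plus charge and O3 with a formal minus charge. That makes a nitrile oxide, a chain of three atoms with chlorine as its one substituent. In `COC(=O)[C:6](Br)=[CH2:2]` C6 carries a bromine and the methyl ester group, and its double bond goes to C2, a bare methylene end with two hydrogens and nothing else on it. So one alkene carbon holds both groups and the other holds neither.

The product side is `COC(=O)[C@@:6]1(Br)[C:8](Cl)=[N:7][O:3][CH2:2]1`. Read around its ring: C6, C8, N7, O3, C2 and back to C6, five atoms, three from the nitrile oxide and two from the alkene. So two bonds must form, C8-C6 and O3-C2, and both form in the same step. The pairing as drawn puts O3 on the methylene end and C8 on the carbon with bromine and the ester. Nothing breaks outright. C6-C2 drops to a single bond, and C8-N7 drops from a triple to a double bond, which leaves C8 with chlorine, C6 and N7 around it. O3-N7 is drawn single on both sides. Chlorine, bromine and the ester group all stay on the atoms they started on. C6 ends up with four different groups, namely bromine, the ester, C8 and C2, and the product is drawn as a single stereoisomer. C2 is now a ring methylene between O3 and C6.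

At the saddle point the reacting atoms form a ring of five atoms, and the ester carbonyl group lies s-cis to the reacting C6-C2 double bond. What is left to ask: how high is the barrier to get there?

No structure was relaxed in a solvent: each number there rests on single points at the gas-phase geometries and is set against the gas phase; energies are electronic, at B3LYP-D3(BJ)/def2-SVP, the barrier counted from the complex of the two partners; 0.5 kcal/mol or less counts as about the same. In the calculation the step has a barrier of 10.7 kcal/mol in the gas phase. The conductor-like model raises the barrier by 1.0 kcal/mol in acetonitrile and raises it by 0.5 kcal/mol in toluene: the second counts as about the same as in the gas phase. SMD raises the barrier by 0.7 kcal/mol in acetonitrile and raises it by 0.5 kcal/mol in toluene: the second counts as about the same as in the gas phase. The conductor-like model and SMD lie within 0.5 kcal/mol of each other in the barrier, for each solvent. Charges are IAO charges. The labelled atoms are C8, N7 and O3 of the nitrile oxide and C6 and C2 of the alkene, and at them C8-C6 and O3-C2 form, C6-C2 drops to a single bond, C8-N7 drops from a triple to a double bond, and O3-N7 is drawn single on both sides. The labelled atoms bear 0.25 e less charge, whatever its sign, at the transition state than at the reactant end of the path. Of every 100 of the 7,221 steps computed alike whose labelled atoms bear over 0.10 e less charge, signs aside, at the transition state, acetonitrile in the conductor-like model lowers the barrier in 31, leaves it about the same in 37 and raises it in 32: this step is one of the 32 with the higher barrier; in SMD acetonitrile raises this step's barrier.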